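A: Here is the step the forecaster saw: `Clc1cccc([C@@:11]23[CH:8]=[CH:1][C@@H:3]([CH:5]=[CH:10]2)[CH2:4][CH2:6]3)c1>>Clc1cccc(-[c:11]2[cH:8][cH:1][cH:3][cH:5][cH:10]2)c1.[CH2:4]=[CH2:6]`. It thought at once of a new benzene ring and a small molecule set free.

B: Give the step its name.

A: The step drawn here, read from left to right, is a retro-Diels-Alder loss of an alkene from a bicyclooctadiene to an arene.

B: Now read me the structures.

A: The reactant is a bicycle with two bridgeheads, C11 and C3. C11 bears the chlorophenyl group and C3 a hydrogen. Three bridges join them: C8 and C1, C10 and C5, and the saturated pair C6 and C4. Breaking C11-C6 and C3-C4 frees C4 and C6 as ethylene. The six-membered ring left behind becomes a benzene ring joined to the chlorophenyl group.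

B: What did that suggest for the look of the transition state?

A: The forecaster reasoned that the new ring and the freed molecule make the overall free energy change strongly negative, so the transition state should sit early.

B: Were the two breaking bonds alike to it?

A: The forecaster reasoned that the aryl group could spread the partial radical or positive character growing at C11, so C11-C6 should stretch further than C3-C4. A hydrogen on C3 could offer no such help.

B: And the barrier?

A: The forecaster judged the transition state stiff and organized, and it expected the aryl group at the bridgehead to take a little off the barrier.

B: Then on to the calculation. Where does it put the two bonds?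

A: The path opens with C11-C6 measuring 1.59 Å at the reactant end of the path and C3-C4 measuring 1.57 Å. The optimised structure of the transition state has a single imaginary frequency of 581i cm-1, and it shows C11-C6 measuring 2.16 Å at the transition state. The forecast of 2.27 Å for C11-C6 was 0.11 Å too long, which counts as a hit.

B: And the other bond?

A: Its partner stands with C3-C4 measuring 2.02 Å. The forecast of 2.16 Å for C3-C4 was 0.14 Å too long, which counts as a hit.

B: Distances are one gauge. How far have the bonds come by their orders?

A: Bond orders are Wiberg bond orders in the IAO basis and charges are IAO charges, at B3LYP-D3(BJ)/def2-SVP. The two breaking bonds carry a C11-C6 bond order of 0.44 at the transition state and a C3-C4 bond order of 0.52. C11-C6 stands at 52% of its change in bond order, and C3-C4 stands at 45% of its change in bond order. On average the two breaking bonds stand at 49% of their change in bond order. The blind forecast that the transition state would be early does not hold: the transition state is central.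

B: Is there any intermediate on the way?

A: Along the path the bonds change in one stage.

B: What moves in the imaginary mode?

A: Both breaking bonds stretch in it. C11-C6 makes up 36% of the stretching of the two breaking bonds in the imaginary mode, and C3-C4 makes up 64% of the stretching of the two breaking bonds in the imaginary mode.

B: What about the ring and the bridge at that point?

A: Around C11 the ring has a C11-C8 bond order of 1.18 at the transition state and a C11-C10 bond order of 1.17. Around C3 it has a C1-C3 bond order of 1.18 and a C3-C5 bond order of 1.18. The two bonds drawn double in the reactant carry a C8-C1 bond order of 1.69 and a C5-C10 bond order of 1.69. The bridge itself has a C4-C6 bond order of 1.40.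

B: That leaves the energies. How do the two ends of the step compare, and how high is the climb between them?

A: The level is ωB97M-V/def2-TZVP//B3LYP-D3(BJ)/def2-SVP in the gas phase and the energies are given in free energy (low modes after Grimme, 1 M), unless something else is named; a barrier is counted from the reactant at its lowest located minimum. For the overall step the calculation has a reaction energy in free energy (low modes after Grimme, 1 M) between the separate, relaxed molecules of the two sides at ωB97M-V/def2-TZVP//B3LYP-D3(BJ)/def2-SVP in the gas phase that comes to -16.1 kcal/mol. Between the two ends stands a barrier of 31.0 kcal/mol in free energy (low modes after Grimme, 1 M) above the reactant at its lowest located minimum at ωB97M-V/def2-TZVP//B3LYP-D3(BJ)/def2-SVP in the gas phase. The blind forecast of 34.0 kcal/mol for the barrier in free energy (low modes after Grimme, 1 M) above the reactant at its lowest located minimum at ωB97M-V/def2-TZVP//B3LYP-D3(BJ)/def2-SVP in the gas phase was 3.0 kcal/mol too high.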